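`C/[CH:1]=[CH:6]/[CH+][C:2](Cl)=[CH2:7]`

A methyl group on C1, a chlorine atom on C2 and a bare methylene end at C7: these are the groups on the reacting atoms of `C/[CH:1]=[CH:6]/[CH+][C:2](Cl)=[CH2:7]>>C[C@H:1]1[CH2:7][C+:2](Cl)C=[CH:6]1`. As drawn, from left to right, this step is a 4 pi electrocyclic ring closure of a pentadienyl cation.

What is the reactant? It is an open chain of five carbons with a methyl group at one end. Read from that end, the chain runs C1, C6, an unlabelled methine carbon, C2, C7. Two double bonds are drawn, C1-C6 and C2-C7. The unlabelled carbon stands between them and bears the formal positive charge. The double bond C1-C6 is drawn trans.

What does each reacting atom carry in the reactant? C1 holds one hydrogen beside its methyl group, and C6 holds one hydrogen. C2 holds the chlorine atom and no hydrogen. C7 holds two hydrogens. The chlorine atom therefore stands on the carbon next to one chain end, and the methyl group stands on the other chain end.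

Which bonds change? One bond forms, C7-C1, and it joins the two ends of the chain. C7-C2 drops to a single bond. C6-C1 drops to a single bond. No bond breaks.

What is new in the product? A five-membered ring now stands where the open chain stood. C1 is a ring carbon with its methyl group and one hydrogen, and it is drawn as a stereocentre. The formal positive charge stands on C2, beside the chlorine atom. The one double bond of the ring joins C6 to the unlabelled carbon.

On geometries from B3LYP-D3(BJ)/def2-SVP throughout: electronic energies in the gas phase, with barriers from the reactant at its lowest located minimum. 13.5 kcal/mol at B3LYP-D3(BJ)/def2-SVP, 11.4 kcal/mol at ωB97M-V/def2-TZVP: this step's barrier moves by -2.1 kcal/mol between the two. That move has a median of -2.1 kcal/mol in its class (188 steps computed alike) and runs from -4.1 kcal/mol to -0.4 kcal/mol in eight of ten: this step lies inside that span. In eight of ten or more of these steps the class's median, added to the barrier at B3LYP-D3(BJ)/def2-SVP, gave the barrier at ωB97M-V/def2-TZVP to within 2.0 kcal/mol: on a next step of the class computed alike allow for that much. For this step too the sum came within the allowance: 11.4 kcal/mol, 0.0 kcal/mol from its barrier at ωB97M-V/def2-TZVP; with nothing added the two barriers lie 2.1 kcal/mol apart; this step is itself among the 188 steps counted.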